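`CC[N:7]=[N+:2]=[N-:1].c1coc([C:5]#[CH:6])c1`

Start with the ring of atoms in which the bonds change: at the saddle point of this step the reacting atoms N7, N2, N1, C6 and C5 form a ring of five, and you can read them off the reaction as drawn, `CC[N:7]=[N+:2]=[N-:1].c1coc([C:5]#[CH:6])c1>>CC[n:7]1[n:2][n:1][cH:6][c:5]1-c1ccco1`. As drawn, from left to right, this step is a 1,3-dipolar cycloaddition of an azide to an alkyne.

Which atom carries what? N7 bears the ethyl group and is joined to N2, and N2 is joined to the end nitrogen N1. In the other molecule, C5 bears the furan ring, C6 bears a hydrogen, and the two share a triple bond. What has to form? N7-C5 forms and N1-C6 forms, two new bonds. The product is a ring of five atoms, three nitrogens and two carbons, with the ethyl group on N7 and the furan ring on C5.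

The saddle point and the minima on both sides were optimised at B3LYP-D3(BJ)/def2-SVP in the gas phase, and every other level you meet here is a single point on those structures. What is open? How high is the barrier, and how far does it shift at each of three other levels?

One convention comes before any number: unless the sentence names something else, read every energy as electronic energy at B3LYP-D3(BJ)/def2-SVP in the gas phase and every barrier as measured from the separated molecules.

Begin with the level that differs from the geometry's own in its basis set alone. What happens there? From B3LYP-D3(BJ)/def2-SVP to B3LYP-D3(BJ)/6-31G(d)//B3LYP-D3(BJ)/def2-SVP the barrier, counted from the separated molecules, moves by 0.7 kcal/mol: the two values count as about the same; both barriers are in electronic energy in the gas phase. Now take a level with another functional and another basis set. From B3LYP-D3(BJ)/def2-SVP to ωB97X-D/6-311+G(d,p)//B3LYP-D3(BJ)/def2-SVP the barrier, counted from the separated molecules, rises by 6.4 kcal/mol; both barriers are in electronic energy in the gas phase. One level remains, with that second functional and a third basis set. From B3LYP-D3(BJ)/def2-SVP to ωB97X-D/def2-TZVP//B3LYP-D3(BJ)/def2-SVP the barrier, counted from the separated molecules, rises by 8.7 kcal/mol; both barriers are in electronic energy in the gas phase.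

Now for the barriers themselves, in the same order of levels. Your starting point is a barrier of 11.7 kcal/mol in electronic energy above the separated molecules at B3LYP-D3(BJ)/def2-SVP in the gas phase. The first single point comes to a barrier of 11.0 kcal/mol in electronic energy above the separated molecules at B3LYP-D3(BJ)/6-31G(d)//B3LYP-D3(BJ)/def2-SVP in the gas phase. Next stands a barrier of 18.1 kcal/mol in electronic energy above the separated molecules at ωB97X-D/6-311+G(d,p)//B3LYP-D3(BJ)/def2-SVP in the gas phase. The last level gives a barrier of 20.4 kcal/mol in electronic energy above the separated molecules at ωB97X-D/def2-TZVP//B3LYP-D3(BJ)/def2-SVP in the gas phase.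

And what about the two ends of the path? The step comes with a -76.5 kcal/mol reaction energy in electronic energy between the separate, relaxed molecules of the two sides at B3LYP-D3(BJ)/def2-SVP in the gas phase. The first single point brings a -77.5 kcal/mol reaction energy in electronic energy between the separate, relaxed molecules of the two sides at B3LYP-D3(BJ)/6-31G(d)//B3LYP-D3(BJ)/def2-SVP in the gas phase. The next level brings a -77.0 kcal/mol reaction energy in electronic energy between the separate, relaxed molecules of the two sides at ωB97X-D/6-311+G(d,p)//B3LYP-D3(BJ)/def2-SVP in the gas phase. The last entry is a -74.8 kcal/mol reaction energy in electronic energy between the separate, relaxed molecules of the two sides at ωB97X-D/def2-TZVP//B3LYP-D3(BJ)/def2-SVP in the gas phase.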